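I begin with what the forecaster could see. It had the drawn step, `COC(=O)C[C:1]#[N+:8][S-:3].CC(=O)[C:4]#[CH:2]>>COC(=O)C[c:1]1[n:8][s:3][cH:2][c:4]1C(C)=O`. It had the structures and the level, and it had no computed number of any kind.

The step drawn here, read from left to right, is a 1,3-dipolar cycloaddition of a nitrile sulfide to an alkyne.

Partner A is `COC(=O)C[C:1]#[N+:8][S-:3]`, which bears C1, S3 and N8, and partner B is `[CH:2]#[C:4]C(C)=O`, which bears C2 and C4.

I read the atoms before anything else. N8 stands between C1 and S3. C1 carries the methylene with the ester group. C4 bears the acetyl group, and C2 bears a hydrogen. Two bonds form: C1-C4 and S3-C2.

Now the forecaster's reasoning, as briefly as I can tell it. The forecaster reasoned that the acetyl group would make C2 the electrophilic site. It expected the negatively charged sulfur end to go for that carbon. The forecaster reasoned that a large sulfur atom would give a long finished bond to carbon. It expected S3-C2 to be the longer of the two contacts at the transition state, with both bonds still well short of their final lengths. The forecaster reasoned that two new bonds and a ring would release a great deal of energy. It expected the transition state to come early for that reason. The forecaster judged that tightening into the cyclic arrangement would cost entropy, and that this cost would enter the barrier above the complex.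

Now I turn to the transition state. The calculation finds a single imaginary frequency of 353i cm-1, and the path runs in one stage.

C1-C4 comes next. I fix its end point: C1-C4 at 1.45 Å at the product end of the path. The optimised structure has C1-C4 at 2.39 Å at the transition state. The forecast of 2.30 Å for C1-C4 was 0.09 Å too short, which counts as a hit.

In the same way I fix S3-C2 at 1.71 Å at the product end of the path. The transition state itself has S3-C2 at 2.61 Å at the transition state. The forecast of 2.42 Å for S3-C2 was 0.19 Å too short.

Lengths alone leave me short of a measure, so I add one. By bond order is meant the Wiberg bond order in the IAO basis, by charge the IAO charge, at B3LYP-D3(BJ)/def2-SVP. The two new contacts carry a C1-C4 bond order of 0.19 at the transition state and an S3-C2 bond order of 0.28. The old multiple bonds carry a C1-N8 bond order of 2.26 and a C4-C2 bond order of 2.55. C1-C4 has made 16% of its change in bond order, and S3-C2 has made 22% of its change in bond order. On average the two forming bonds stand at 19% of their change in bond order. The blind forecast that the transition state would be early holds: the saddle point is early.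

What does the motion at the top look like? C1-C4 makes up 76% of the stretching of the two forming bonds in the imaginary mode, and S3-C2 makes up 24% of the stretching of the two forming bonds in the imaginary mode.

Which way does charge travel? Partner A has given up 0.13 e of charge at the transition state, and partner B has taken up 0.13 e of charge at the transition state. I check the frontier orbitals too. The gap from the HOMO of partner A to the LUMO of partner B at B3LYP-D3(BJ)/def2-SVP, 4.0 eV, is smaller than the gap from the HOMO of partner B to the LUMO of partner A at B3LYP-D3(BJ)/def2-SVP, 6.9 eV.

Energies are the last question. Energies are given in free energy (harmonic, 1 atm) at ωB97M-V/def2-TZVP//B3LYP-D3(BJ)/def2-SVP in the gas phase, unless something else is named, and a barrier is counted from the complex of the two partners. I start with what each partner pays for its new shape: the electronic distortion energy of partner A at B3LYP-D3(BJ)/def2-SVP in the gas phase, 11.7 kcal/mol, is larger than that of partner B, 7.7 kcal/mol. Against that stands an electronic interaction energy of -22.8 kcal/mol between the two distorted partners at the transition state at B3LYP-D3(BJ)/def2-SVP in the gas phase. For the step as a whole I write down a reaction energy in free energy (harmonic, 1 atm) between the minima at the two ends of the path at ωB97M-V/def2-TZVP//B3LYP-D3(BJ)/def2-SVP in the gas phase that comes to -78.0 kcal/mol. That leaves the climb itself. The calculation gives a 13.8 kcal/mol barrier in free energy (harmonic, 1 atm) above the complex of the two partners at ωB97M-V/def2-TZVP//B3LYP-D3(BJ)/def2-SVP in the gas phase. The blind forecast of 16.0 kcal/mol for the barrier in free energy (harmonic, 1 atm) above the complex of the two partners at ωB97M-V/def2-TZVP//B3LYP-D3(BJ)/def2-SVP in the gas phase was 2.2 kcal/mol too high.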